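`C[C:6]1=[CH:9]N[C:7](=O)[N:3](C)C1`

The bonds change within a ring of four atoms at the saddle point: N3, C6, C9 and C7. In the reactant `C[C:6]1=[CH:9]N[C:7](=O)[N:3](C)C1` these atoms belong to a six-membered ring. N3 carries a methyl group and is bonded to the carbonyl carbon C7. C7 is in turn bonded to an NH group, and that NH group is bonded to C9. C9 is joined by a double bond to C6, which bears a methyl group and is linked to N3 through a methylene group.

The product `C[C@@:6]1([C@H:9]2N[C:7]2=O)C[N:3]1C` contains two three-membered rings joined by C6-C9. Reading one structure against the other gives the changes. N3-C7 breaks, so the carbonyl carbon leaves the methylated nitrogen. C7-C9 forms, which closes a three-membered ring of C9, the NH nitrogen and C7. N3-C6 forms, which closes the other three-membered ring of N3, C6 and the methylene carbon. C6-C9 drops to a single bond. In effect N3 and C7 add across the two carbons of the former double bond, all in the same step.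

The saddle point and the minima on both sides were optimised at B3LYP-D3(BJ)/def2-SVP, and the other levels are single points on those geometries. How high is the barrier of such a step, and how much does the number move when the level changes? For the energies, what follows is electronic energy at B3LYP-D3(BJ)/def2-SVP in the gas phase wherever nothing else is named, with each barrier counted from the minimum at the reactant end of the path. At the geometry's own level the calculation gives a 114.2 kcal/mol barrier in electronic energy above the minimum at the reactant end of the path at B3LYP-D3(BJ)/def2-SVP in the gas phase. The product minimum is reached with a 77.0 kcal/mol reaction energy in electronic energy between the minima at the two ends of the path at B3LYP-D3(BJ)/def2-SVP in the gas phase.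

What does the same functional give once the dispersion term is left out? The calculation gives a 114.3 kcal/mol barrier in electronic energy above the minimum at the reactant end of the path at B3LYP/def2-SVP//B3LYP-D3(BJ)/def2-SVP in the gas phase, and set against B3LYP-D3(BJ)/def2-SVP, B3LYP/def2-SVP//B3LYP-D3(BJ)/def2-SVP moves the barrier, counted from the minimum at the reactant end of the path, by 0.1 kcal/mol, which counts as about the same, both in electronic energy in the gas phase. The two ends of the path are then separated by a 76.2 kcal/mol reaction energy in electronic energy between the minima at the two ends of the path at B3LYP/def2-SVP//B3LYP-D3(BJ)/def2-SVP in the gas phase.

The remaining level changes both functional and basis set. Here the calculation gives a 109.7 kcal/mol barrier in electronic energy above the minimum at the reactant end of the path at M06-2X/def2-TZVP//B3LYP-D3(BJ)/def2-SVP in the gas phase. For the two minima it gives a 69.2 kcal/mol reaction energy in electronic energy between the minima at the two ends of the path at M06-2X/def2-TZVP//B3LYP-D3(BJ)/def2-SVP in the gas phase. As for the shift, set against B3LYP-D3(BJ)/def2-SVP, M06-2X/def2-TZVP//B3LYP-D3(BJ)/def2-SVP lowers the barrier, counted from the minimum at the reactant end of the path, by 4.5 kcal/mol, both in electronic energy in the gas phase.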